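The forecaster's first thought on seeing `c1c(cc(-c2ccc3O[C@@H](C)Cc3c2)c(c1)O)C[CH:4]=[CH2:2].c1(F)ccc([C:6]#[N+:5][O-:9])cc1>>C1c2cc(-c3c(O)ccc(C[C@@H:4]4[O:9][N:5]=[C:6]([CH2:2]4)c4ccc(cc4)F)c3)ccc2O[C@H]1C` was that the nitrile oxide should add across the terminal double bond of the allyl group. The forecaster was given the structures, the bonds that change, the method and the questions, but no number. As drawn, the step is a cycloaddition of a nitrile oxide to a terminal alkene. In the drawn reactants the substrate carries the double bond between C2 and C4 at the end of its allyl group, and the fluorophenyl nitrile oxide carries the chain of C6, N5 and O9. In the product C2-C6 and C4-O9 are new single bonds.

The forecaster reasoned that both bonds would form in one step. It judged the alkene essentially unactivated, with only an alkyl-type substituent. It expected the para-fluorophenyl group to alter the barrier only slightly. The forecaster reasoned that the nitrile oxide would have to bend at C6 and N5, and it thought this bending the main cost of the barrier. The forecaster judged nitrile oxides high-energy partners in strongly exothermic steps, so it expected an early transition state with both forming bonds long. It reasoned that carbon-carbon bond formation should run ahead, and it expected C2-C6 to be the shorter forming bond and C4-O9 the longer. For the height, the forecaster reasoned from the electronic barriers of simple nitrile oxides with ethylene-like partners. It expected three things to lower that figure slightly: alkyl substitution on the alkene, aryl conjugation in the dipole and attractive dispersion between the two large partners.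

Now the calculation. Energies and geometries were computed with OrbMol v2 (a neural network potential). The potential aims to copy ωB97M-V with def2-TZVPD. Energies and geometries both include a correction from a small network taught on similar steps at the potential's target DFT level. The scale is gas-phase electronic energy, from the separated molecules. The calculation gives the step an activation barrier of 8.8 kcal/mol. The blind forecast of 10.0 kcal/mol for the barrier turned out 1.2 kcal/mol too high. Next comes a reaction energy of -55.4 kcal/mol between the isolated, relaxed molecules of both sides. The barrier rests on one initial conformer.

GFN2-xTB gave charges and Wiberg bond orders. At the transition state the two new bonds show a bond order of 0.27 for C2-C6 in the transition state and a bond order of 0.18 for C4-O9. The same structure shows a bond order of 1.68 for C2-C4, a bond order of 2.07 for C6-N5 and a bond order of 1.37 for N5-O9. As for the two partners, the substrate has given up electron density at the transition state, and the fluorophenyl nitrile oxide has taken up electron density at the transition state.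

The two new bonds appear with a C2-C6 distance of 1.51 Å at the path's product end and C4-O9 at 1.45 Å at the path's product end. The saddle point itself has C2-C6 measuring 2.15 Å in the transition structure. The guess of 2.25 Å for C2-C6 ended up 0.10 Å too long. For the carbon-oxygen bond, the same structure has C4-O9 of length 2.31 Å in the transition structure. The guess of 2.40 Å for C4-O9 came out 0.09 Å too long.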